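The forecaster thought first of the five-membered ring with the sulfur in it. The drawn step is `CC(C)O[C@@H:8]1[CH:7]=[CH:5][CH2:2][S:4]1(=O)=O>>CC(C)O/[CH:8]=[CH:7]/[CH:5]=[CH2:2].O=[S:4]=O`.

The step drawn here, read from left to right, is a cheletropic loss of sulfur dioxide from a 3-sulfolene to a diene.

What can be read off the structures? S4 sits in the ring between C8 and C2 and carries two oxygens. C8 also bears the isopropoxy group through its oxygen, while C2 carries only hydrogens. C8-S4 and C2-S4 break, and sulfur dioxide stands alone on the right-hand side. An open chain of four carbons remains, with the isopropoxy group still on C8. In that chain C8-C7 rises to a double bond, C5-C2 rises to a double bond, and C7-C5 drops to a single bond.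

What should the transition state look like? The forecaster reasoned that both bonds would break in one event. It judged that the separated products would lie above the reactant in electronic energy. The transition state should therefore be central on the bond-breaking coordinate.

Which bond should stretch further? The forecaster argued that the isopropoxy group should stabilise positive or radical character developing at C8. C8-S4 should therefore be the longer of the two at the transition state, with C2-S4 stretched less. The forecaster guessed a length for each bond on these lines.

How high should the barrier be? The forecaster reasoned that the same group should ease the climb. It argued that partial charge separation would be better accommodated at the transition state.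

How long do the two bonds get in the calculation? Take the bond at the carbon with the isopropoxy group. The calculation has a C8-S4 distance of 1.91 Å at the reactant end of the path and a C8-S4 distance of 2.48 Å at the transition state. The forecast of 2.65 Å for C8-S4 was 0.17 Å too long.

Now the methylene end. The optimised structures give a C2-S4 distance of 1.84 Å at the reactant end of the path and a C2-S4 distance of 2.07 Å at the transition state. The forecast of 2.35 Å for C2-S4 was 0.28 Å too long.

How far along is the bond breaking? For this question, bond orders are Wiberg bond orders in the IAO basis and charges are IAO charges, at B3LYP-D3(BJ)/def2-SVP. The two bonds to sulfur stand at C8-S4 with a bond order of 0.26 at the transition state and C2-S4 with a bond order of 0.51. The carbon chain shows C8-C7 with a bond order of 1.28, C5-C2 with a bond order of 1.24 and C7-C5 with a bond order of 1.59. C8-S4 stands at 62% of its change in bond order, and C2-S4 stands at 35% of its change in bond order. The two breaking bonds have made 48% of their change in bond order on average. The blind forecast that the transition state would be central holds: the transition state is central.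

What does sulfur itself do meanwhile? The calculation has S4 with a charge of 1.84 e at the reactant end of the path and S4 with a charge of 1.49 e at the transition state.

What motion carries the molecule across? The saddle point comes with a single imaginary frequency of 192i cm-1. Of the stretching of the two breaking bonds in the imaginary mode, C8-S4 makes up 45%. Along the path the bonds change in one stage.

How high is the climb? Barriers are counted from the reactant at its lowest located minimum; unless something else is named they are given in electronic energy, in the gas phase, at ωB97M-V/def2-TZVP//B3LYP-D3(BJ)/def2-SVP. The whole step comes with a 10.8 kcal/mol reaction energy in electronic energy between the separate, relaxed molecules of the two sides at ωB97M-V/def2-TZVP//B3LYP-D3(BJ)/def2-SVP in the gas phase.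

Does the surrounding medium move the barrier? Going from the gas phase to the SMD (solvation model based on density) continuum model of acetonitrile at B3LYP-D3(BJ)/def2-SVP, in electronic energy, moves the barrier, counted from the reactant at its lowest located minimum, by 0.9 kcal/mol, which counts as about the same. Going from the gas phase to the SMD (solvation model based on density) continuum model of toluene at B3LYP-D3(BJ)/def2-SVP, in electronic energy, moves the barrier, counted from the reactant at its lowest located minimum, by 0.5 kcal/mol, which counts as about the same.

What remains is the height itself, level by level. On the geometries optimised at B3LYP-D3(BJ)/def2-SVP, the saddle point's and those of the minima on both sides, the barrier in electronic energy above the reactant at its lowest located minimum in the gas phase comes to 11.8 kcal/mol at B3LYP-D3(BJ)/def2-SVP, 13.7 kcal/mol at B3LYP/6-31G(d), 15.5 kcal/mol at B3LYP-D3(BJ)/def2-TZVP, 21.5 kcal/mol at M06-2X/6-31G(d) and 24.6 kcal/mol at ωB97M-V/def2-TZVP. The blind forecast of 31.0 kcal/mol for the barrier in electronic energy above the reactant at its lowest located minimum at ωB97M-V/def2-TZVP//B3LYP-D3(BJ)/def2-SVP in the gas phase was 6.4 kcal/mol too high.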